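As drawn, the reactant `CC(C)C[C@H:7]([CH:6]=[CH2:5])[O:3][C:4](C)=[CH2:1]` carries a methyl group on C4, the carbon that is bonded to O3 and doubly bonded to the methylene end C1. On the other side of O3 stands C7, which bears an isobutyl group and the vinyl unit made of C6 and C5. The product is `CC(C)C/[CH:7]=[CH:6]\[CH2:5][CH2:1][C:4](C)=[O:3]`. C1-C5 forms and O3-C7 breaks. C4-O3 rises to a double bond and so does C7-C6, while C1-C4 drops to a single bond, as does C6-C5. The reacting atoms form a ring of six atoms at the transition state, in a chair shape.

The forecaster reasoned that the methyl group on C4 would take the barrier down somewhat. It reasoned that the cis alkene of the product should put the isobutyl group in a pseudo-axial place of the chair, which would push the barrier up. The forecaster argued that a count from the most stable reactant conformer would add a conformational share. For the reaction energy, the forecaster expected a release of energy from the trade of an enol ether for a ketone, which it thought would be trimmed by the cis alkene.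

A convention comes before any energy: the level is ωB97M-V/def2-TZVP//B3LYP-D3(BJ)/def2-SVP in the gas phase and the energies are given in electronic energy, unless something else is named; a barrier is counted from the reactant at its lowest located minimum. For this saddle point the calculation finds a barrier in electronic energy above the reactant at its lowest located minimum at ωB97M-V/def2-TZVP//B3LYP-D3(BJ)/def2-SVP in the gas phase that comes to 34.7 kcal/mol. On the height of the climb, the blind forecast of 32.0 kcal/mol for the barrier in electronic energy above the reactant at its lowest located minimum at ωB97M-V/def2-TZVP//B3LYP-D3(BJ)/def2-SVP in the gas phase came out 2.7 kcal/mol too low. The blind forecast of -18.0 kcal/mol for the reaction energy in electronic energy between the separate, relaxed molecules of the two sides at ωB97M-V/def2-TZVP//B3LYP-D3(BJ)/def2-SVP in the gas phase came out 0.9 kcal/mol too high, which counts as a hit.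

The kind of energy is the next thing to vary. With zero-point energy added, the computed value is a barrier in electronic energy with zero-point energy above the reactant at its lowest located minimum at ωB97M-V/def2-TZVP//B3LYP-D3(BJ)/def2-SVP in the gas phase that comes to 33.7 kcal/mol. As to the thermal terms, going from electronic energy to enthalpy at B3LYP-D3(BJ)/def2-SVP in the gas phase lowers the barrier, counted from the reactant at its lowest located minimum, by 1.4 kcal/mol. The free energy of activation is the difference in free energy between the saddle point and the chosen starting point, with the thermal and entropic terms of both included. In its harmonic form, the result is a barrier in free energy (harmonic, 1 atm) above the reactant at its lowest located minimum at ωB97M-V/def2-TZVP//B3LYP-D3(BJ)/def2-SVP in the gas phase that comes to 34.7 kcal/mol. With the other treatment of the low modes, going from electronic energy to free energy (low modes after Grimme, 1 atm) at B3LYP-D3(BJ)/def2-SVP in the gas phase moves the barrier, counted from the reactant at its lowest located minimum, by 0.5 kcal/mol, which counts as about the same. At the other standard state the calculation has a barrier in free energy (harmonic, 1 M) above the reactant at its lowest located minimum at ωB97M-V/def2-TZVP//B3LYP-D3(BJ)/def2-SVP in the gas phase that comes to 34.7 kcal/mol.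

The starting point of the count remains. Taken from the other starting point, the same saddle point has a barrier in electronic energy above the minimum at the reactant end of the path at ωB97M-V/def2-TZVP//B3LYP-D3(BJ)/def2-SVP in the gas phase that comes to 26.2 kcal/mol.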